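On seeing the structures, the forecaster thought at once of the product's drawn charges and its small ring. Look at what it had before it. The reactant is `C/[C:7](CO)=[C:3](/O)[N:6]=[CH2:9]`, and the product is `[H]/[O+]=[C:3]1\[N:6]([CH2-:9])[C@@:7]1(C)CO`. You can read the change off the drawings. C7-N6 forms, and with C3 between the two atoms a ring of three atoms closes. In the drawing C3-C7 drops to a single bond, C9-N6 drops to a single bond, C3-O rises to a double bond, the oxygen on C3 carries a formal positive charge and C9 a formal negative one.

What did the forecaster make of that? The forecaster reasoned that the product would be costly on two counts, the small ring and the separated charges. It reasoned that nothing attached to C9 could spread the negative charge (probably a mistake, since the product is an azomethine ylide, in which C9 can share that charge with C3 through N6), and that the methyl and hydroxymethyl groups on C7 would offer little help. The step was therefore expected to run strongly uphill. From that the forecaster inferred that the transition state should look like the product, with the new ring bond expected to be only somewhat longer than its final length. The forecaster argued that the barrier should pay for the ring, for the lost conjugation and for making charges with no surrounding medium to help.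

Now to the calculation, beginning with geometry. How close have C7 and N6 come at the saddle point? The calculation gives a C7-N6 distance of 1.74 Å at the transition state, against a C7-N6 distance of 1.48 Å at the product end of the path. On this length: the blind forecast of 1.80 Å for C7-N6 at the transition state came out 0.06 Å too long, which counts as a hit.

Next you want to know how the electrons are distributed there. A word on terms: by bond order is meant the Wiberg bond order in the IAO basis, by charge the IAO charge, at B3LYP-D3(BJ)/def2-SVP. For the new bond the calculation gives a C7-N6 bond order of 0.57 at the transition state, and C7-N6 has covered 66% of the way to its product bond order. For two of the other changing bonds the calculation gives a C9-N6 bond order of 1.58 and a C3-C7 bond order of 1.12. The charges on the two joining atoms can be followed as well. The calculation finds N6 with a charge of -0.27 e at the reactant end of the path and N6 with a charge of -0.09 e at the transition state. For the carbon partner it finds C7 with a charge of -0.07 e at the reactant end of the path and C7 with a charge of 0.16 e at the transition state. As for the course of the path, the path runs in one stage. On where the saddle point lies along it: the blind forecast that the transition state would be late holds: the saddle point is late.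

Only now the energies. The convention comes once: unless something else is named, an energy here is an electronic energy at ωB97M-V/def2-TZVP on geometries from B3LYP-D3(BJ)/def2-SVP in the gas phase, and a barrier is counted from the minimum at the reactant end of the path. How does the product end compare with the reactant end? The calculation gives a reaction energy in electronic energy between the minima at the two ends of the path at ωB97M-V/def2-TZVP//B3LYP-D3(BJ)/def2-SVP in the gas phase that comes to 63.5 kcal/mol. And how high is the climb? The calculation gives a 69.1 kcal/mol barrier in electronic energy above the minimum at the reactant end of the path at ωB97M-V/def2-TZVP//B3LYP-D3(BJ)/def2-SVP in the gas phase. On the barrier: the blind forecast of 48.0 kcal/mol for the barrier in electronic energy above the minimum at the reactant end of the path at ωB97M-V/def2-TZVP//B3LYP-D3(BJ)/def2-SVP in the gas phase came out 21.1 kcal/mol too low.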